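`O=C1CC/[N+:9](=[CH:2]\C2CCC2)[N-:5]1.C[CH:1]=[O:3]`

Let me start with the atoms as drawn. The left-hand molecule holds a five-membered ring with a carbonyl group in it. N9 and N5 are neighbours in that ring. N9 bears the positive charge and N5 the negative one, and N5 is bonded to the carbonyl carbon. Outside the ring, N9 is double-bonded to C2, which carries one hydrogen and a cyclobutyl group. In the other molecule, C1 carries a methyl group and a hydrogen, and it is double-bonded to O3.

I write the step down: `O=C1CC/[N+:9](=[CH:2]\C2CCC2)[N-:5]1.C[CH:1]=[O:3]>>C[C@H:1]1[C@H:2](C2CCC2)[N:9]2CCC(=O)[N:5]2[O:3]1`. As drawn, from left to right, this step is a 1,3-dipolar cycloaddition of an azomethine imine to a carbonyl group. This way round is one of two ways in which these two partners could add; calculation alone does not settle which way such partners take in an experiment.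

Now the bonds, straight from the drawing. Two bonds form: C2-C1 and N5-O3. C2-N9 drops to a single bond. C1-O3 drops to a single bond. So a new ring closes through C1, C2, N9, N5 and O3.

Three questions stand open. How high is the saddle point on this path? How far does that number move between levels on the same geometries? Where does the step end?

I fix one convention for the energies: unless the sentence names something else, read every energy as electronic energy at ωB97M-V/def2-TZVP on geometries from B3LYP-D3(BJ)/def2-SVP in the gas phase and every barrier as measured from the separated molecules. The exo saddle point comes out with a 19.9 kcal/mol barrier at ωB97M-V/def2-TZVP//B3LYP-D3(BJ)/def2-SVP in the gas phase, in electronic energy, above the separated molecules.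

On to the other levels. With the saddle point and the minima on both sides kept as optimised at B3LYP-D3(BJ)/def2-SVP, the barrier in electronic energy above the separated molecules in the gas phase comes to 17.0 kcal/mol at B3LYP-D3(BJ)/def2-SVP, 23.1 kcal/mol at M06-2X/def2-TZVP, 14.4 kcal/mol at PBE0-D3(BJ)/def2-SVP and 19.9 kcal/mol at ωB97M-V/def2-TZVP. I take the shifts one at a time. From B3LYP-D3(BJ)/def2-SVP to M06-2X/def2-TZVP//B3LYP-D3(BJ)/def2-SVP the barrier, counted from the separated molecules, rises by 6.1 kcal/mol; both barriers are in electronic energy in the gas phase. One shift remains. From B3LYP-D3(BJ)/def2-SVP to PBE0-D3(BJ)/def2-SVP//B3LYP-D3(BJ)/def2-SVP the barrier, counted from the separated molecules, falls by 2.6 kcal/mol; both barriers are in electronic energy in the gas phase.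

That leaves the end of the path. I get a 16.3 kcal/mol reaction energy at ωB97M-V/def2-TZVP//B3LYP-D3(BJ)/def2-SVP in the gas phase, in electronic energy, between the minima at the two ends of the path. I also get a 24.1 kcal/mol reaction energy at B3LYP-D3(BJ)/def2-SVP in the gas phase, in electronic energy, between the minima at the two ends of the path.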